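I start with what is drawn. The nitrile oxide is `Br[C:5]#[N+:1][O-:7]`. A bromine sits on C5, and C5 is bonded to N1, which carries O7. The alkene is `C[C:6](c1ccc(Cl)cc1)=[CH2:2]`. C2 is a methylene end with two hydrogens. C6 is the other alkene carbon, and it bears a methyl group and an aryl ring with chlorine para to the attachment. So the two ends of the double bond differ: C2 has no substituent, C6 has two.

There are two ways to join these molecules, and I write both down. One is the substituted carbon at carbon path: `Br[C:5]#[N+:1][O-:7].C[C:6](c1ccc(Cl)cc1)=[CH2:2]>>C[C@:6]1(c2ccc(Cl)cc2)[C:5](Br)=[N:1][O:7][CH2:2]1`. Here C5-C6 forms and O7-C2 forms. The other is the substituted carbon at oxygen path: `Br[C:5]#[N+:1][O-:7].C[C:6](c1ccc(Cl)cc1)=[CH2:2]>>C[C@:6]1(c2ccc(Cl)cc2)[O:7][N:1]=[C:5](Br)[CH2:2]1`. Here C5-C2 forms and O7-C6 forms. On both, C6-C2 drops to a single bond and C5-N1 drops from a triple to a double bond. Either way a five-membered ring closes, made of C2, C5, C6, N1 and O7.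

What would one expect from these structures alone? The forecaster reasoned that C5 would be the electrophilic end of the nitrile oxide. It reasoned that the alkene would hold its largest donor coefficient on C2. Matching large with large should join C5 to C2. The forecaster argued that a new bond from C5 to C6 would bring the bromine-bearing carbon into contact with both the methyl group and the aryl ring. It thought that the small oxygen end would be far less demanding at C6. The forecaster expected that the path with the substituted carbon at oxygen would have the lower barrier, by a margin clearly above noise.

Time for energies. Unless something else is named, an energy here is an electronic energy at ωB97M-V/def2-TZVP on geometries from B3LYP-D3(BJ)/def2-SVP in the gas phase and a barrier is counted from the separated molecules. The two barriers come next. The blind forecast that the substituted carbon at oxygen path would have the lower barrier holds: the barrier in electronic energy above the separated molecules at ωB97M-V/def2-TZVP//B3LYP-D3(BJ)/def2-SVP in the gas phase on the substituted carbon at oxygen path, 8.9 kcal/mol, is lower than that on the substituted carbon at carbon path, 10.8 kcal/mol. The blind forecast of 3.0 kcal/mol for the gap by which the substituted carbon at oxygen path would lie below the other, both barriers taken in electronic energy above the separated molecules at ωB97M-V/def2-TZVP//B3LYP-D3(BJ)/def2-SVP in the gas phase, came out 1.1 kcal/mol too large, which counts as a hit.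

I write the result down before going on. The substituted carbon at oxygen path is favoured over the substituted carbon at carbon path, of the paths computed, and the barrier in electronic energy above the separated molecules at ωB97M-V/def2-TZVP//B3LYP-D3(BJ)/def2-SVP in the gas phase of the substituted carbon at oxygen path lies 1.9 kcal/mol below that of the substituted carbon at carbon path.

Next I ask what separates the two transition states. Each has the reacting atoms in a ring of five atoms. The bond orders are of Wiberg's kind, in the IAO basis and the charges are IAO charges, at B3LYP-D3(BJ)/def2-SVP. The transition state is early in both paths. How far have the two forming bonds come? The mean share of their change in bond order that the two forming bonds have made at the transition state of the substituted carbon at carbon path, 26%, is larger than that at the transition state of the substituted carbon at oxygen path, 20%. How evenly do they move on each path? The synchronicity at the transition state of the substituted carbon at carbon path, 0.98, is larger than that at the transition state of the substituted carbon at oxygen path, 0.72.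

Now the charges at the transition states. The two paths are about the same in the charge on C5 and the charge on O7, all at the transition state. My attention goes to the two alkene carbons. The calculation has C6 with a charge of 0.01 e at the transition state of the substituted carbon at carbon path, beside C2 with a charge of -0.24 e. The other path has C6 with a charge of 0.05 e at the transition state of the substituted carbon at oxygen path, beside C2 with a charge of -0.30 e.

Then the products, each with its new five-membered ring. The reaction energy in electronic energy between the separate, relaxed molecules of the two sides at ωB97M-V/def2-TZVP//B3LYP-D3(BJ)/def2-SVP in the gas phase on the substituted carbon at carbon path, -55.0 kcal/mol, is higher than that on the substituted carbon at oxygen path, -59.1 kcal/mol.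

Last I turn to the geometry's own level. The barrier in electronic energy above the separated molecules at B3LYP-D3(BJ)/def2-SVP in the gas phase on the substituted carbon at oxygen path, 3.4 kcal/mol, is lower than that on the substituted carbon at carbon path, 5.9 kcal/mol.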